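Which bonds have to be made and broken between the labelled atoms in `O=[C:7]([CH:8]=[N+:2]=[N-:3])[CH2:5]c1cccnc1>>[N:3]#[N:2].O=[C:7]=[CH:8][CH2:5]c1cccnc1`, and what barrier does this step carry? As drawn, from left to right, this step is a Wolff rearrangement.

One bond forms, C5-C8, and two break, C5-C7 and C8-N2. Two further bonds change in order: C7-C8 rises to a double bond, and N2-N3 rises to a triple bond.

The reactant is a diazo ketone. C7 is its carbonyl carbon: it bears the oxygen by a double bond and has single bonds to C5 and C8. C8 is the diazo carbon: it bears one hydrogen and is joined to N2 by a double bond. N2 carries the formal positive charge, and N3, the terminal nitrogen, carries the formal negative charge; a double bond joins the two. C5 is a methylene carbon with two hydrogens, standing between C7 and a pyridine ring, a six-membered ring with one ring nitrogen. The ring is attached to C5 through a carbon separated from the ring nitrogen by one further ring carbon. None of the ring's bonds stands among those that change, and the same is true of the bond from C7 to its oxygen.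

The step gives two molecules. One is neutral dinitrogen, made of N2 and N3. The other is a ketene: C7 now has two double bonds, one to the oxygen and one to C8, and C8 bears its hydrogen and the methylene carbon C5, which keeps the pyridine ring.

On geometries from B3LYP-D3(BJ)/def2-SVP throughout: electronic energies in the gas phase, with barriers from the reactant at its lowest located minimum. +0.2 kcal/mol: by so much this step's barrier moves from B3LYP/def2-SVP, 43.2 kcal/mol, to B3LYP-D3(BJ)/def2-SVP, 43.4 kcal/mol. Its class, 101 steps computed alike, has a median of 0.0 kcal/mol for that change, with eight of ten from -0.7 kcal/mol to +0.8 kcal/mol: this step lies inside that span. Between B3LYP/def2-SVP and B3LYP-D3(BJ)/def2-SVP the class's median move is small, 0.0 kcal/mol: on a next step of this class computed alike it is the allowance that counts: 0.8 kcal/mol around the barrier at B3LYP/def2-SVP with the median added, as in eight of ten or more of these steps. This step's own sum, 43.2 kcal/mol, misses its barrier at B3LYP-D3(BJ)/def2-SVP by 0.2 kcal/mol: within the allowance; taken as it is, the barrier at B3LYP/def2-SVP misses that at B3LYP-D3(BJ)/def2-SVP by 0.2 kcal/mol; this step is one of the 101 steps counted. This step's barrier is better taken from ωB97M-V/def2-TZVP, which on the same geometries gives 33.8 kcal/mol.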